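We begin with the groups around the reacting atoms in `CS(=O)(=O)[N:2]=[N+:8]=[N-:9].CN(C)C(=O)[C:5]#[CH:4]>>CN(C)C(=O)[c:5]1[n:9][n:8][n:2](S(C)(=O)=O)[cH:4]1`. On the left, N2 carries the methylsulfonyl group, N8 stands in the middle of the chain, and N9 is its free end. In the second molecule, C5 carries the dimethylamide group through its carbonyl carbon, and C4 is the terminal carbon with its one hydrogen. Reading across the arrow, we find two new bonds, N2-C4 and N9-C5. The drawn product holds a ring of five atoms: N2, N8, N9, C5 and C4. The methylsulfonyl group stays on N2, and the dimethylamide group stays on C5.

As drawn, from left to right, this step is a 1,3-dipolar cycloaddition of an azide to an alkyne.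

Now let us put our questions on the board. The saddle point of this step and the minima on both sides were optimised at B3LYP-D3(BJ)/def2-SVP. At that saddle point the reacting atoms form a ring of five atoms. How high does it lie? How much energy separates the two sides of the arrow? And what do other levels give as single points on those same structures?

Here the level is B3LYP-D3(BJ)/def2-SVP in the gas phase, energies are told in electronic energy and a barrier is measured from the separated molecules, save where something else is named. For the climb, we write down a barrier of 12.6 kcal/mol in electronic energy above the separated molecules at B3LYP-D3(BJ)/def2-SVP in the gas phase. Across the whole arrow, the calculation has a reaction energy of -70.5 kcal/mol in electronic energy between the separate, relaxed molecules of the two sides at B3LYP-D3(BJ)/def2-SVP in the gas phase. These two entries are our reference column.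

Now we open the next column on our board. Its first entry is a barrier of 19.8 kcal/mol in electronic energy above the separated molecules at B3LYP/def2-SVP//B3LYP-D3(BJ)/def2-SVP in the gas phase. At B3LYP-D3(BJ)/def2-SVP, in electronic energy, the D3(BJ) dispersion term lowers the barrier, counted from the separated molecules, by 7.2 kcal/mol. For the step as a whole, we note a reaction energy of -64.3 kcal/mol in electronic energy between the separate, relaxed molecules of the two sides at B3LYP/def2-SVP//B3LYP-D3(BJ)/def2-SVP in the gas phase.

Next comes a different functional, and we take it with two basis sets, one after the other. With the first of them, the climb comes out as a barrier of 16.5 kcal/mol in electronic energy above the separated molecules at M06-2X/6-31G(d)//B3LYP-D3(BJ)/def2-SVP in the gas phase. With B3LYP-D3(BJ)/def2-SVP as the reference, M06-2X/6-31G(d)//B3LYP-D3(BJ)/def2-SVP gives a barrier, counted from the separated molecules, that is 3.9 kcal/mol higher, in electronic energy in the gas phase. Across the arrow, we write a reaction energy of -74.0 kcal/mol in electronic energy between the separate, relaxed molecules of the two sides at M06-2X/6-31G(d)//B3LYP-D3(BJ)/def2-SVP in the gas phase.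

Let us keep that functional and turn to its second basis set. The same structures now carry a barrier of 20.6 kcal/mol in electronic energy above the separated molecules at M06-2X/def2-TZVP//B3LYP-D3(BJ)/def2-SVP in the gas phase. With B3LYP-D3(BJ)/def2-SVP as the reference, M06-2X/def2-TZVP//B3LYP-D3(BJ)/def2-SVP gives a barrier, counted from the separated molecules, that is 8.0 kcal/mol higher, in electronic energy in the gas phase. The two sides of the arrow are then separated by a reaction energy of -64.6 kcal/mol in electronic energy between the separate, relaxed molecules of the two sides at M06-2X/def2-TZVP//B3LYP-D3(BJ)/def2-SVP in the gas phase.

Two functionals remain on our list, each with its own basis set. The first brings a barrier of 17.2 kcal/mol in electronic energy above the separated molecules at ωB97X-D/6-311+G(d,p)//B3LYP-D3(BJ)/def2-SVP in the gas phase. With B3LYP-D3(BJ)/def2-SVP as the reference, ωB97X-D/6-311+G(d,p)//B3LYP-D3(BJ)/def2-SVP gives a barrier, counted from the separated molecules, that is 4.6 kcal/mol higher, in electronic energy in the gas phase. Its entry for the whole step is a reaction energy of -69.9 kcal/mol in electronic energy between the separate, relaxed molecules of the two sides at ωB97X-D/6-311+G(d,p)//B3LYP-D3(BJ)/def2-SVP in the gas phase.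

The last column on our board opens with a barrier of 18.0 kcal/mol in electronic energy above the separated molecules at ωB97M-V/def2-TZVP//B3LYP-D3(BJ)/def2-SVP in the gas phase. Beneath that entry we add a reaction energy of -67.9 kcal/mol in electronic energy between the separate, relaxed molecules of the two sides at ωB97M-V/def2-TZVP//B3LYP-D3(BJ)/def2-SVP in the gas phase. With B3LYP-D3(BJ)/def2-SVP as the reference, ωB97M-V/def2-TZVP//B3LYP-D3(BJ)/def2-SVP gives a barrier, counted from the separated molecules, that is 5.4 kcal/mol higher, in electronic energy in the gas phase.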